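On the left of `C=[N:1]/C(O)=[C:2](/C)[C:6](=C)C>>C=[N+:1](/C(O)=[C-:2]/C)[C:6](=C)C`, a doubly bonded methylene group sits on N1, C2 carries a methyl group and C6, and C6 in turn carries a methyl group and a doubly bonded methylene end. This step is classed by the bonds that change in it: a carbon-nitrogen bond forms and a carbon-carbon bond breaks; the other members are steps that start from one molecule, taken from two public data sets and computed anew, that share this pattern. The sorting looks at the changing bonds and at which of them share an atom, at nothing beyond in the molecule; the members hold up to 10 non-hydrogen atoms.

The reactant is an open chain with no ring, and it has two carbon-carbon double bonds and one carbon-nitrogen double bond. A single carbon stands between N1 and C2: it bears a hydroxyl group, is singly bonded to N1 and is doubly bonded to C2. C6 is attached to C2 by a single bond and has no bond to N1. N1 and C2 are therefore separated by one atom, and the two reacting ends of the step lie on either side of the hydroxyl-bearing carbon. In the step, C2-C6 breaks and C6-N1 forms, which passes C6, with its methyl group and methylene end, from C2 to N1. In the product, N1 has three carbon neighbours and bears a formal positive charge. C2 has two carbon neighbours and bears a formal negative charge. The molecule as a whole is neutral.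

Both barriers are electronic energies in the gas phase, counted from the minimum at the reactant end of the path, on geometries from B3LYP-D3(BJ)/def2-SVP. The barrier of this step: 81.2 kcal/mol at B3LYP/def2-SVP; 81.5 kcal/mol at B3LYP-D3(BJ)/def2-SVP; the move, +0.3 kcal/mol. The class's own record, 297 steps computed alike: a median move of -0.3 kcal/mol, eight of ten from -1.0 kcal/mol to +0.4 kcal/mol: this step lies inside that span. A small median move, -0.3 kcal/mol: the allowance is what to mind; for a next step of this class computed alike, add the class's median to its barrier at B3LYP/def2-SVP and allow 0.7 kcal/mol either way for the barrier at B3LYP-D3(BJ)/def2-SVP: of the steps counted, eight of ten or more bear that out. Taken as it is, this step's barrier at B3LYP/def2-SVP misses the one at B3LYP-D3(BJ)/def2-SVP by 0.3 kcal/mol; with the median added the sum reads 80.9 kcal/mol and misses by 0.6 kcal/mol: within the allowance; here the barrier at B3LYP/def2-SVP taken as it is lies nearer than the sum. This step is one of the 297 steps counted.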